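`C/[N:6]=[CH:1]/[CH:5]=[CH:7]\[O:8][SiH:9](C)C`

Both reactants have the same chain. In each, Si9 bears two methyl groups and one hydrogen and sits on O8. O8 stands on C7, C7 is joined to C5, C5 is joined to C1, and C1 carries the imine nitrogen N6. The one group that varies stands directly on N6: a methyl group in `C/[N:6]=[CH:1]/[CH:5]=[CH:7]\[O:8][SiH:9](C)C`, a phenyl ring in `C[SiH:9](C)[O:8]/[CH:7]=[CH:5]\[CH:1]=[N:6]\c1ccccc1`. As drawn, N6-Si9 forms and O8-Si9 breaks in the same step. The change therefore sits on a reacting atom, the one that receives the silicon.

What should that change do to the barrier? The forecaster reasoned that the nitrogen would act as the nucleophile, and it judged that the availability of its lone pair would decide the height of the barrier. The forecaster thought that a methyl group would push a little electron density onto N6. It argued that a phenyl ring would draw lone-pair density into the ring and leave less of it for the new bond to silicon. The ring should also have to turn aside from the methyl groups on silicon. The forecaster concluded that these effects would point one way. It expected the methyl member to have the lower barrier, and it guessed a definite size for the gap.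

Energies are given in electronic energy at ωB97M-V/def2-TZVP//B3LYP-D3(BJ)/def2-SVP in the gas phase, unless something else is named, and a barrier is counted from the reactant at its lowest located minimum. The blind forecast that the methyl member would have the lower barrier holds: the barrier in electronic energy above the reactant at its lowest located minimum at ωB97M-V/def2-TZVP//B3LYP-D3(BJ)/def2-SVP in the gas phase for the methyl member, 3.6 kcal/mol, is lower than that for the phenyl member, 6.5 kcal/mol. As for the size of the gap, the blind forecast of 3.0 kcal/mol for the gap by which the methyl member would lie below the other, both barriers taken in electronic energy above the reactant at its lowest located minimum at ωB97M-V/def2-TZVP//B3LYP-D3(BJ)/def2-SVP in the gas phase, came out 0.1 kcal/mol too large, which counts as a hit. In the calculation, the barrier in electronic energy above the reactant at its lowest located minimum at ωB97M-V/def2-TZVP//B3LYP-D3(BJ)/def2-SVP in the gas phase of the methyl member lies 2.9 kcal/mol below that of the phenyl member.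

How do the two transition states compare? Bond orders are Wiberg bond orders in the IAO basis, at B3LYP-D3(BJ)/def2-SVP. The bond to ask about next is N6-Si9, on the atom that bears the changed group, and then comes O8-Si9. The two members are about the same in the N6-Si9 distance, the O8-Si9 distance, the share of its change in bond order that N6-Si9 has made and the share of its change in bond order that O8-Si9 has made, all at the transition state. Within each member the two bonds can still be set against each other: at the transition state of the methyl member, N6-Si9 is further along than O8-Si9, and at the transition state of the phenyl member, O8-Si9 is less advanced than N6-Si9. On the position along the path, the transition state is central in both members.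

Where does the step end? The products are `C[N:6](/[CH:1]=[CH:5]\[CH:7]=[O:8])[SiH:9](C)C` and `C[SiH:9](C)[N:6](/[CH:1]=[CH:5]\[CH:7]=[O:8])c1ccccc1`, with silicon now on N6. In both drawings C1-C5 rises to a double bond and C7-O8 rises to a double bond, while N6-C1 and C5-C7 each drop to a single bond. The reaction energy in electronic energy between the separate, relaxed molecules of the two sides at ωB97M-V/def2-TZVP//B3LYP-D3(BJ)/def2-SVP in the gas phase for the methyl member, 0.0 kcal/mol, is lower than that for the phenyl member, 2.3 kcal/mol.

The last question is how far the effect hangs on the level. The barrier in electronic energy above the reactant at its lowest located minimum at B3LYP-D3(BJ)/def2-SVP in the gas phase for the methyl member, 3.6 kcal/mol, is lower than that for the phenyl member, 7.0 kcal/mol.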